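`COC(=O)[C:4]1=[C:9](C=O)[C@@H:2]2O[C@H:7]1[CH:6]=[CH:8]2`

Here are the bonds to watch: C2-C8, C7-C6, C2-C9, C4-C7, C6-C8 and C9-C4. Which of them have to be made and which broken? Read them off the reaction as drawn: `COC(=O)[C:4]1=[C:9](C=O)[C@@H:2]2O[C@H:7]1[CH:6]=[CH:8]2>>COC(=O)[c:4]1[c:9](C=O)[cH:2]o[cH:7]1.[CH:8]#[CH:6]`. The step drawn here, read from left to right, is a retro-Diels-Alder loss of an alkyne from a 7-oxanorbornadiene to a furan.

Start on the left. What do you have in the reactant? A six-membered carbon ring runs C2, C9, C4, C7, C6, C8 and back to C2, and one oxygen links C2 to C7. That oxygen also closes a five-membered ring made of C2, C9, C4, C7 and the oxygen itself. The six-membered ring holds two carbon-carbon double bonds, C9-C4 and C6-C8.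

Now look to the right. You have two molecules, `COC(=O)c1cocc1C=O` and `[CH:8]#[CH:6]`. The furan keeps the five-membered ring with its oxygen. The alkyne holds C6 and C8 with one hydrogen on each.

What has to go? C2-C8 breaks, and C7-C6 breaks. Those are the two bonds lost, and you will find no new connection on the right: every pair of atoms bonded there is already bonded on the left. The rest is a change of bond order along bonds that stay. In the furan as drawn, C2-C9 rises to a double bond, C4-C7 rises to a double bond, and C9-C4 drops to a single bond. In the alkyne, C6-C8 rises to a triple bond.

And what sits at the reacting atoms? C6 and C8 carry one hydrogen each. C2 and C7 each carry one hydrogen and the ring oxygen. C9 carries a formyl group, and C4 carries a methyl ester group. Look at what that does to the two breaking bonds as drawn: C2-C8 starts at the carbon next to the formyl-bearing C9, and C7-C6 starts at the carbon next to the ester-bearing C4. In the furan, the two groups stand on the neighbouring ring carbons C9 and C4, and C2 and C7, each with its hydrogen, flank the oxygen.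

At B3LYP-D3(BJ)/def2-SVP in the gas phase: electronic energies, counted from the minimum at the reactant end of the path; a bond's progress is the share made of its change in Wiberg bond order between the path's two ends. 36.7 kcal/mol is the barrier, +9.9 kcal/mol the reaction energy. The saddle point has C2-C8 at 2.11 Å (bond order 0.41) and C7-C6 at 2.18 Å (bond order 0.37). 60%: so far, on the mean, the two breaking bonds have come at the saddle point; over 90 steps of the class, computed alike, the median is 60%, and the middle eight tenths run from 59% to 62%: this step lies at that median. Up to a reaction energy of +11.2 kcal/mol, their median, these steps make up the less uphill half, with saddle points at a median of 60%; the other half at 61%: in this class the two halves do not part clearly; this step is of the less uphill half. The 87 classes computed alike, cut in three by their median reaction energies: in the most downhill third (-107.9 kcal/mol to -31.5 kcal/mol) the classes' saddle points lie at a median of 27%, in the middle third at 39%, in the third at the uphill end (-9.5 kcal/mol to +39.7 kcal/mol) at 51%; this step's class, at +11.2 kcal/mol, is of the last third; for related steps textbooks know this direction, the more downhill the earlier the saddle point, as the Hammond postulate.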